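Which bonds have to be made and which broken in `C[c:8]1[n:1][n:6](-c2ccc([N+](=O)[O-])cc2)[c:4](=O)[o:7]1>>C[C:8]#[N+:1][N-:6]c1ccc([N+](=O)[O-])cc1.O=[C:4]=[O:7]`? The step drawn here, read from left to right, is a loss of carbon dioxide from a 1,3,4-oxadiazol-2(3H)-one to a nitrile imine. Start with the breaking: C8-O7 and N6-C4 are the two bonds that break, and both belong to the ring. Is any bond made between atoms that were apart on the left? None is: every pair of labelled atoms joined on the right is already joined on the left.

What is the molecule on the left? It is a single five-membered ring of two carbons, two nitrogens and one oxygen. Now take the atoms one by one. C8 carries a methyl group and is bonded to N1 and O7. N6 carries a para-nitrophenyl group and is bonded to N1 and C4. C4 carries a carbonyl oxygen outside the ring and is bonded to N6 and O7.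

What do you find on the right? There are two separate molecules. One is carbon dioxide, `O=[C:4]=[O:7]`, in which C4 holds O7 and the carbonyl oxygen by a double bond each. C4-O7 is drawn as a single bond in the ring and as a double bond here. The other is the open-chain nitrile imine, `C[C:8]#[N+:1][N-:6]c1ccc([N+](=O)[O-])cc1`. Its C8 still bears the methyl group and is joined to N1 by a triple bond. N1 carries a formal positive charge. N6 carries a formal negative charge and the para-nitrophenyl group.

The comparison is of electronic energies in the gas phase; reaction energies are differences between the separate, relaxed molecules of the two sides; only the level of the energy changes: the geometries are those of B3LYP-D3(BJ)/def2-SVP. This step's reaction energy reads 42.2 kcal/mol at B3LYP-D3(BJ)/def2-SVP and 46.3 kcal/mol at ωB97M-V/def2-TZVP; the shift is +4.1 kcal/mol. Over 111 counted steps of this class, the median shift is +4.0 kcal/mol, with eight of ten between +3.3 kcal/mol and +4.9 kcal/mol; this step is among those counted and lies inside that span. With a further step of this class in hand, its reaction energy at B3LYP-D3(BJ)/def2-SVP plus 4.0 kcal/mol stands for the one at ωB97M-V/def2-TZVP, give or take 0.9 kcal/mol, that span's farthest reach from its median; it is the shift's spread that the margin measures: how near either level comes to the true value is another matter. On this step: 42.2 kcal/mol plus 4.0 kcal/mol gives 46.2 kcal/mol; the value computed at ωB97M-V/def2-TZVP is 46.3 kcal/mol, 0.1 kcal/mol away, inside the margin.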